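The bonds to name in `O=[C:3]1[CH2:4][C@H:5](c2ccco2)[CH2:9]1>>O=[C:3]=[CH2:4].c1coc([CH:5]=[CH2:9])c1` are C4-C5 and C9-C3, and both break. As drawn, from left to right, this step is a [2+2] cycloreversion of a cyclobutanone to a ketene and an alkene.

The reactant `O=[C:3]1[CH2:4][CH:5](c2ccco2)[CH2:9]1` is the cyclobutanone, a four-membered ring of carbon atoms that carries a carbonyl oxygen and a furan ring. By label, C3 is the carbonyl carbon and is bonded to the methylene carbons C4 and C9; C5, bonded to both of those, bears one hydrogen and the furan ring, attached through the furan carbon next to the furan oxygen. The two bonds that break lie opposite each other in the four-membered ring, which leaves two pairs of carbons: C3 with C4, and C5 with C9. The product side holds no bond between atoms that were unbonded in the reactant. The new bonding lies in the second bonds within those two pairs. The ketene `O=[C:3]=[CH2:4]` contains C3, C4 and the oxygen: C4-C3 rises to a double bond, C3 is doubly bonded to both of its neighbours, and C4 is a terminal methylene. The alkene `c1coc([CH:5]=[CH2:9])c1` contains C5 and C9: C5-C9 rises to a double bond, C9 is a terminal methylene, and C5 bears one hydrogen and the furan ring.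

The comparison is of electronic energies in the gas phase; a reaction energy is the difference between the separate, relaxed molecules of the two sides; both levels are run on one set of geometries, from B3LYP-D3(BJ)/def2-SVP. From B3LYP-D3(BJ)/def2-SVP to B3LYP-D3(BJ)/def2-TZVP this step's reaction energy goes from 23.2 kcal/mol to 16.7 kcal/mol; that is a shift of -6.5 kcal/mol. Within the class, over 53 counted steps, the median shift is -6.6 kcal/mol, with eight of ten between -7.3 kcal/mol and -6.1 kcal/mol; this step, one of those counted, lies inside that span. Given a further step of the class, the estimate of the reaction energy at B3LYP-D3(BJ)/def2-TZVP is the value at B3LYP-D3(BJ)/def2-SVP less 6.6 kcal/mol; 0.7 kcal/mol is the margin (how far that span reaches from its median); the margin is on the shift between the two levels alone, not on how accurate either level is. On this step: 23.2 kcal/mol less 6.6 kcal/mol gives 16.6 kcal/mol; at B3LYP-D3(BJ)/def2-TZVP the calculation gives 16.7 kcal/mol, a gap of 0.1 kcal/mol, inside the margin. This step's reaction energy is better taken from ωB97M-V/def2-TZVP, which on the same geometries gives +24.3 kcal/mol.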